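`CC(C)/[CH:5]=[S+:7]/[O-:2].C[C:4](C1CC1)=[CH2:6]`

Let us put both reactions on the board and start with what the drawings give us. The same molecule, `CC(C)/[CH:5]=[S+:7]/[O-:2]`, comes in each time, with an isopropyl group on C5 and the chain C5, S7, O2 as its reacting end. Its partner is an alkene with a terminal methylene at C6 and a methyl group on C4. The second group on C4 is what we vary: a cyclopropyl ring in `C[C:4](C1CC1)=[CH2:6]` and a methoxymethyl chain in `COC[C:4](C)=[CH2:6]`. Two bonds form, C5-C4 and O2-C6, so a ring of five atoms closes through C5, S7, O2, C6 and C4. Along the way C4-C6 drops to a single bond, and C5-S7 drops to a single bond as well. So the varied group sits directly on C4, an atom that gains a bond.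

The forecaster reasoned that the cyclopropyl ring would act like a small conjugating group. Its bent ring bonds should overlap with the alkene pi system and should stabilise partial positive character at C4 as C5-C4 forms. The forecaster argued that the methoxymethyl oxygen would stand one carbon removed from the alkene and would act as a mild inductive withdrawer. The forecaster judged that a more electron-rich alkene should reach the transition state more easily. The forecaster concluded that the cyclopropyl member would have the lower barrier, and it guessed a size for the gap.

Unless something else is named, an energy here is an electronic energy at ωB97M-V/def2-TZVP on geometries from B3LYP-D3(BJ)/def2-SVP in the gas phase, and a barrier is counted from the separated molecules. On the ordering of the members, the blind forecast that the cyclopropyl member would have the lower barrier does not hold: the barrier in electronic energy above the separated molecules at ωB97M-V/def2-TZVP//B3LYP-D3(BJ)/def2-SVP in the gas phase for the methoxymethyl member, 21.8 kcal/mol, is lower than that for the cyclopropyl member, 23.3 kcal/mol. The blind forecast of 1.5 kcal/mol for the gap by which the cyclopropyl member would lie below the other, both barriers taken in electronic energy above the separated molecules at ωB97M-V/def2-TZVP//B3LYP-D3(BJ)/def2-SVP in the gas phase, came out 3.0 kcal/mol too large. Setting the two members side by side, the barrier in electronic energy above the separated molecules at ωB97M-V/def2-TZVP//B3LYP-D3(BJ)/def2-SVP in the gas phase of the methoxymethyl member lies 1.5 kcal/mol below that of the cyclopropyl member.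

Now let us look at each transition state. In both members the reacting atoms form a ring of five atoms, and the arrangement is exo. The group we changed stands on C4. The bond to ask about next is C5-C4, and beside it O2-C6, the bond at the methylene end. The charges are IAO charges and the bond orders are of Wiberg's kind, in the IAO basis, at B3LYP-D3(BJ)/def2-SVP. How do these two new bonds stand against each other? At the transition state of the cyclopropyl member, O2-C6 and C5-C4 are about equally far along. Turning to the chain, at the transition state of the methoxymethyl member, O2-C6 and C5-C4 are about equally far along. And where on the path do we stand? The transition state is early in both members. Now the lengths of the forming bonds and the charges on the four atoms at their ends. The two members are about the same in the C5-C4 distance, the O2-C6 distance, the charge on C5, the charge on O2, the charge on C4 and the charge on C6, all at the transition state.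

Where does the step end? We follow the ring to the closed products, `CC(C)[C@H]1SOC[C@@]1(C)C1CC1` for the cyclopropyl member and `COC[C@@]1(C)COS[C@H]1C(C)C` for the methoxymethyl member. At that end of the path, the reaction energy in electronic energy between the separate, relaxed molecules of the two sides at ωB97M-V/def2-TZVP//B3LYP-D3(BJ)/def2-SVP in the gas phase for the methoxymethyl member, -32.8 kcal/mol, is lower than that for the cyclopropyl member, -31.7 kcal/mol. Back at the barriers, the barrier in electronic energy above the separated molecules at B3LYP-D3(BJ)/def2-SVP in the gas phase for the cyclopropyl member, 11.5 kcal/mol, is higher than that for the methoxymethyl member, 9.4 kcal/mol.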